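Question: for the step `CN(C)C(=O)c1cc[c:4]([N:7]=[N+:1]=[N-:6])[n:9]c1>>CN(C)C(=O)c1cc[c:4]2[n:7][n:1][n:6][n:9]2c1`, which bonds change between the labelled atoms, and what barrier does the calculation give? As drawn, from left to right, this step is an azide-tetrazole ring closure. The reactant `CN(C)C(=O)c1cc[c:4]([N:7]=[N+:1]=[N-:6])[n:9]c1` is a pyridine with two substituents. The azide group sits on C4, a ring carbon that bears no hydrogen, and the ring nitrogen N9 is the direct neighbour of C4. N9 carries no substituent and has two ring bonds. On the other side of C4 stands a ring carbon with hydrogen. The dimethylamide group sits on the ring carbon opposite C4, and one ring carbon with hydrogen lies between that position and N9; no atom of the amide takes part in the change. The azide chain runs from N7, bonded to C4, through the central N1, which has a formal positive charge, to the terminal N6, which has a formal negative charge. Both reacting ends belong to one molecule, and the reactant and the product are isomers. N9-N6 forms, and it is the one new bond of the step. No bond breaks. C4-N7, a single bond in the reactant, gains double-bond character, while N7-N1 and N1-N6, drawn as double bonds in the reactant, become aromatic ring bonds. The product `CN(C)C(=O)c1cc[c:4]2[n:7][n:1][n:6][n:9]2c1` has a new five-membered ring of C4, N7, N1, N6 and N9, which shares C4 and N9 with the six-membered ring. N9 now bears three ring bonds, to C4, to N6 and to its ring carbon with hydrogen, and N1 and N6 carry no formal charge. Geometries from B3LYP-D3(BJ)/def2-SVP; on them electronic energies in the gas phase, barriers from the reactant at its lowest located minimum. The barrier of this step: 21.4 kcal/mol at B3LYP/def2-SVP; 20.7 kcal/mol at B3LYP-D3(BJ)/def2-SVP; the move, -0.7 kcal/mol. For that change the class's median is -0.6 kcal/mol over 355 steps computed alike; eight of ten lie between -1.0 kcal/mol and -0.5 kcal/mol; this step lies inside that span. For a next step of this class computed alike: add the class's median to the barrier at B3LYP/def2-SVP and allow for 0.4 kcal/mol: so near the sum came to the barrier at B3LYP-D3(BJ)/def2-SVP in eight of ten or more of these steps. For this step too the sum came within the allowance: 20.8 kcal/mol, 0.1 kcal/mol from its barrier at B3LYP-D3(BJ)/def2-SVP.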